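`COc1ccc(-[c:9]2[n:3][n:1][cH:4][n:5][n:11]2)cc1.CO[C:8]#[CH:10]>>COc1ccc([C@@:9]23[N:3]=[N:1][C@@H:4]([N:5]=[N:11]2)[CH:10]=[C:8]3OC)cc1`

`COc1ccc(-[c:9]2[n:3][n:1][cH:4][n:5][n:11]2)cc1.C[C:8]#[CH:10]>>COc1ccc([C@@:9]23[N:3]=[N:1][C@@H:4]([N:5]=[N:11]2)[CH:10]=[C:8]3C)cc1`

As drawn, from left to right, either reaction is a Diels-Alder reaction of an azine with an alkyne.

What stays the same in both reactions is the azine. It is a tetrazine, a six-membered ring of four nitrogens and two carbons, running C9, N3, N1, C4, N5, N11 and back to C9. C9 carries a phenyl ring with a methoxy group at its para position, and C4 carries a hydrogen. The partner is a terminal alkyne each time, with C10 as the end carbon bearing hydrogen and C8 as the inner carbon.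

For the methoxy member and the methyl member alike, two bonds form: C9-C8 and C4-C10. No bond breaks as drawn. C9-N3, C9-N11, N1-C4 and N5-C4 drop to single bonds, N3-N1 and N11-N5 rise to double bonds, and the triple bond C8-C10 becomes a double bond.

The one group that changes sits on C8, an atom that gains a bond. In the methoxy member the alkyne is methoxyacetylene, and C8 carries a methoxy group through its oxygen. In the methyl member the alkyne is propyne, and C8 carries a methyl group.

Each product is a bridged bicycle. C9, still bearing the aryl group, and C4, still bearing its hydrogen, are the bridgeheads, joined by three two-atom bridges: N3-N1, N11-N5 and C8-C10.

The barriers are given at B3LYP-D3(BJ)/def2-SVP, in the gas phase, all of them; which barrier is the lower is said only for gaps over 1.0 kcal/mol; both members' barriers are counted from the separated molecules; one set of geometries, from B3LYP-D3(BJ)/def2-SVP, serves both kinds of energy, and the harmonic frequencies come from there too; a free energy here means 298.15 K and an ideal gas at 1 atm for every molecule; from two separated molecules a barrier in free energy also counts the free motion that is lost when the two move as one at the saddle point, which the electronic energy leaves out.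

In electronic energy the barrier is 11.6 kcal/mol for the methoxy member and 13.9 kcal/mol for the methyl member: the methoxy member has the lower barrier, by 2.3 kcal/mol.

For the methoxy member the barrier in free energy is 25.6 kcal/mol, for the methyl member it is 27.2 kcal/mol, a gap of 1.6 kcal/mol with the methoxy member as the lower.

Going from electronic energy to free energy, the barrier of the methoxy member moves by +14.0 kcal/mol, that of the methyl member by +13.3 kcal/mol; with its sign, as the methyl member's barrier less the methoxy member's, the gap reads +2.3 kcal/mol and then +1.6 kcal/mol: a move of 0.7 kcal/mol.

With 100 pairs of 84 reactions of this class counted, a single barrier moves by a median of 13.5 kcal/mol, the gap of a pair by a median of 1.2 kcal/mol, signs left aside; eight of ten gaps stay within 1.8 kcal/mol; 46 of the pairs have a gap that is called in electronic energy: in free energy the order is kept in 28 of these, turned round in 1 and too close to call in 17; this pair is among those counted.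

Turning to a further pair of the class, the gap in free energy is estimated as the gap in electronic energy, plus or minus 1.8 kcal/mol in eight cases of ten; against a gap's 1.2 kcal/mol, a barrier's own median move is 13.5 kcal/mol: twice as much or more; how true the harmonic treatment is lies outside these numbers.

With 0.7 kcal/mol, the move of this pair's gap lies within the allowance of 1.8 kcal/mol; and the order stands: the lower barrier is the methoxy member's in electronic energy and in free energy.

How often such an estimate holds was counted on some computed cases of the class; for further cases it may hold less often.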